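`CC(=O)OC[CH2:4][C:7](C)(C)[S@@:9](C)=[O:2]`

H4-O2 has to form while H4-C4 and C7-S9 break in `CC(=O)OC[CH2:4][C:7](C)(C)[S@@:9](C)=[O:2]>>CC(=O)OC[CH:4]=[C:7](C)C.C[S:9][OH:2]`: what does this step look like, and how large is its barrier?

As drawn, from left to right, this step is a sulfoxide syn elimination.

The reactant is an acetate ester whose alkyl chain runs from the ester oxygen through a methylene carbon to C4, also a methylene carbon. C4 carries H4 and one further hydrogen. Its neighbour C7 is a quaternary carbon, bonded to two methyl groups, C4 and S9. S9 is the sulfoxide sulfur, with a methyl group, the doubly bonded O2 and a configuration drawn as defined. H4 on C4 and O2 on S9 are the two ends of the hydrogen transfer, and C7 links C4 to S9.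

Two molecules come out of the one reactant. One is an alkene: C4-C7 rises to a double bond, with C4 bearing one hydrogen and the acetoxymethyl group, and C7 bearing two methyl groups. The other is methanesulfenic acid, in which S9 bears a methyl group and a singly bonded O2, and O2 bears the former H4.

The two barriers told here count from the reactant at its lowest located minimum; in this class one molecule passes through the saddle point; all at B3LYP-D3(BJ)/def2-SVP in the gas phase, the geometries and harmonic frequencies too. The zero-point energy is the vibrational energy left at absolute zero; the saddle point's share less the starting point's is added to the electronic barrier. This step shows 21.9 kcal/mol as electronic barrier and 17.7 kcal/mol with zero-point energy, hence a correction of -4.2 kcal/mol. -3.9 kcal/mol is the median correction over 127 of the class's steps, and -4.3 kcal/mol to -3.6 kcal/mol holds four in five of them; the step told here lies inside that range. Taking 3.9 kcal/mol off the electronic barrier of each of these steps gave the one with zero-point energy to within 0.4 kcal/mol in at least four cases in five: the margin to keep. Here: 18.0 kcal/mol with the median correction, 17.7 kcal/mol by the calculation: 0.3 kcal/mol apart, inside the margin. With the geometries unchanged, a better level, ωB97M-V/def2-TZVP, gives this step an electronic barrier of 34.0 kcal/mol.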